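Let us start with what the forecaster could see, and what was hidden. It had the two structures, `C/C(N)=C(/C)NCO` going to `[CH2-]/[NH+]=C(/C)[C@](C)(N)O`, the list of bonds that change, and the question. It had no energy, no length and no bond order from any calculation.

We draw the same thing on the board, with labels: `C/[C:8](N)=[C:3](/C)[NH:4][CH2:9][OH:5]>>C[C@@:8](N)([OH:5])/[C:3](C)=[NH+:4]\[CH2-:9]`. The hydroxyl oxygen O5 sits on the methylene carbon C9. C9 hangs on the nitrogen N4, and N4 is attached to C3. C3 carries a methyl group and is doubly bonded to C8, which bears a methyl group and an amino group. In the product the oxygen stands on C8. So C8-O5 forms and C9-O5 breaks. The drawn C3-C8 double bond drops to a single bond, and N4-C3 rises to a double bond. As drawn, the product has a positive formal charge on N4 and a negative one on C9. We count the reacting atoms round: C8, C3, N4, C9, O5, a ring of five atoms, with the oxygen passing from one carbon to the other.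

Now the forecast. The forecaster reasoned that the hydroxyl group would travel like a hydroxide fragment, and it thought that the lone pair on the nitrogen would help the oxygen to leave. It then looked at the charges drawn in the product. The forecaster argued that a charge-separated species without any surrounding medium should lie high above the neutral starting material. The forecaster concluded that the transition state should therefore look like the product. It expected the oxygen to be bonded well to its new carbon already, and it expected the old carbon-oxygen bond to be stretched considerably. For the height, the forecaster reasoned that the cost of the cyclic oxygen transfer would come on top of the cost of making the charged pair. It thought that the amino group should help somewhat, and it held that the methyl groups would not alter this view. A very large barrier was what it expected.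

We turn to the calculation, geometry before energy. On the course of the reaction, the path runs in one stage. At the saddle point the calculation gives lengths of 1.75 Å for C8-O5 and 1.83 Å for C9-O5 at the transition state. For reference, the calculation gives C9-O5 measuring 1.42 Å at the reactant end of the path, and the new bond settles with C8-O5 measuring 1.44 Å at the product end of the path.

How far have the bonds changed at that point? One convention is needed here: bond orders are Wiberg bond orders in the IAO basis and charges are IAO charges, at B3LYP-D3(BJ)/def2-SVP. The oxygen holds on to both carbons, with a bond order of 0.55 for C8-O5 at the transition state and a bond order of 0.48 for C9-O5. In terms of progress, on average the two forming and breaking bonds stand at 55% of their change in bond order. Along the rest of the ring the calculation gives a bond order of 1.37 for C9-N4, a bond order of 1.05 for C3-C8 and a bond order of 1.02 for N4-C3. The calculation also gives a synchronicity of 0.92 at the transition state.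

What of the charges that weighed with the forecaster? On the carbon that receives the oxygen we find a charge of 0.07 e on C8 at the reactant end of the path, and then a charge of 0.29 e on C8 at the transition state. The oxygen itself carries a charge of -0.55 e on O5 at the reactant end of the path, and then a charge of -0.52 e on O5 at the transition state.

Now we need energies, and again a convention: the level is ωB97M-V/def2-TZVP//B3LYP-D3(BJ)/def2-SVP in the gas phase and the energies are given in electronic energy, unless something else is named; a barrier is counted from the minimum at the reactant end of the path. Between the two ends the calculation gives a reaction energy of 32.4 kcal/mol in electronic energy between the minima at the two ends of the path at ωB97M-V/def2-TZVP//B3LYP-D3(BJ)/def2-SVP in the gas phase. For the climb we have three functionals on one geometry: the same saddle point gives a barrier in electronic energy above the minimum at the reactant end of the path in the gas phase of 69.0 kcal/mol at B3LYP-D3(BJ)/def2-SVP, 74.3 kcal/mol at M06-2X/def2-TZVP and 70.3 kcal/mol at ωB97M-V/def2-TZVP.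

That leaves the guesses, one at a time. On the forming bond, the blind forecast of 1.85 Å for C8-O5 at the transition state came out 0.10 Å too long, which counts as a hit. On the breaking bond, the forecast of 2.05 Å for C9-O5 came out 0.22 Å too long. On the look of the saddle point, the blind forecast that the transition state would be late does not hold: the saddle point is central. On the height, the blind forecast of 60.0 kcal/mol for the barrier in electronic energy above the minimum at the reactant end of the path at ωB97M-V/def2-TZVP//B3LYP-D3(BJ)/def2-SVP in the gas phase came out 10.3 kcal/mol too low.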